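Let us start with the groups around the ring in `CO[C@@H:6]1[C:1](=O)[CH:5]=[C:8]1c1ccc(C#N)cc1>>CO/[CH:6]=[C:8](\c1ccc(C#N)cc1)[CH:5]=[C:1]=O`. The molecule on the left holds a four-membered ring. C6 carries a methoxy group and a hydrogen, and C1, the carbonyl carbon, is bonded to it. C8, the other ring neighbour of C6, carries the cyanophenyl ring, and C5 carries a hydrogen and is double-bonded to C8.

As drawn, from left to right, this step is an electrocyclic ring opening of a cyclobutenone to a vinylketene.

Reading the two drawings against each other, C1-C6 breaks. C1-C5 rises to a double bond, C8-C6 rises to a double bond, and C5-C8 drops to a single bond. What, then, do we want to know? How far has C1-C6 stretched at the saddle point, and how far have the other three bonds moved? Does charge collect on either end of the breaking bond?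

The breaking bond starts with C1-C6 measuring 1.57 Å at the reactant end of the path, and the optimised saddle point has C1-C6 measuring 2.08 Å at the transition state. Charges are IAO charges and bond orders are Wiberg bond orders in the IAO basis, at B3LYP-D3(BJ)/def2-SVP. There we read C1-C6 with a bond order of 0.41 at the transition state, and C1-C6 stands at 56% of its change in bond order. Around the ring we see C1-C5 with a bond order of 1.35, C8-C6 with a bond order of 1.25 and C5-C8 with a bond order of 1.35.

Now the charges on the two ends. At C1 we compare a charge of 0.35 e on C1 at the reactant end of the path with a charge of 0.36 e on C1 at the transition state. At C6 we compare a charge of 0.04 e on C6 at the reactant end of the path with a charge of -0.01 e on C6 at the transition state.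

Where on the path are we? The saddle point is central, and the path has a single stage.

How high is the climb? The setting, unless another is named: electronic energy, ωB97M-V/def2-TZVP//B3LYP-D3(BJ)/def2-SVP, the gas phase; a barrier is measured from the minimum at the reactant end of the path. The calculation arrives at a barrier above the minimum at the reactant end of the path, in electronic energy at ωB97M-V/def2-TZVP//B3LYP-D3(BJ)/def2-SVP in the gas phase that comes to 25.2 kcal/mol. What happens with a continuum around the molecule? Going from the gas phase to the SMD (solvation model based on density) continuum model of acetonitrile at B3LYP-D3(BJ)/def2-SVP, in electronic energy, raises the barrier, counted from the reactant at its lowest located minimum, by 1.2 kcal/mol.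

And where does the step end? Back in the gas phase, we arrive at a -0.1 kcal/mol reaction energy between the minima at the two ends of the path, in electronic energy at ωB97M-V/def2-TZVP//B3LYP-D3(BJ)/def2-SVP in the gas phase.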